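How high is the barrier of the step below, and how far does that number differ from level to level on a single set of optimised structures?

In `C[C:4]1=[CH:5][C@@:1]2(C3CCCC3)[N:11]=[N:8][C@@H:6]1[N:3]=[N:7]2` the bridgehead carbon C1 carries the cyclopentyl group and the bridgehead carbon C6 carries a hydrogen. Next to C6 stands C4 with the methyl group, and next to C1 stands C5 with a hydrogen. Three bridges of two atoms each join the bridgeheads: C5 and C4, N11 and N8, N7 and N3. Each bridge is drawn with a double bond.

The step as drawn is `C[C:4]1=[CH:5][C@@:1]2(C3CCCC3)[N:11]=[N:8][C@@H:6]1[N:3]=[N:7]2>>C[c:4]1[cH:6][n:8][n:11][c:1](C2CCCC2)[cH:5]1.[N:7]#[N:3]`.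

As drawn, from left to right, this step is a retro-Diels-Alder loss of dinitrogen from the bicyclic adduct of an azine and an alkyne.

Two bonds break, C6-N3 and N7-C1, and these are the two bonds that hold the N3 and N7 bridge to the bridgeheads. N3 and N7 leave as `N#N`. The six atoms C1, C5, C4, C6, N8 and N11 remain as the ring of `C[c:4]1[cH:6][n:8][n:11][c:1](C2CCCC2)[cH:5]1`, with the methyl group on C4 and the cyclopentyl group on C1.

Three questions are open. How high does the saddle point stand above the reactant? What energy separates the two sides? How far does each further level shift the barrier?

The saddle point and the minima on both sides were optimised at B3LYP-D3(BJ)/def2-SVP in gas phase, and each further level here is a single point on those structures. Energies are given in electronic energy at B3LYP-D3(BJ)/def2-SVP in the gas phase and a barrier is counted from the reactant at its lowest located minimum, unless something else is named.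

For the loss of the bridge, the calculation finds a barrier that comes to 1.1 kcal/mol in electronic energy above the reactant at its lowest located minimum at B3LYP-D3(BJ)/def2-SVP in the gas phase. The whole step comes to a -58.7 kcal/mol reaction energy in electronic energy between the separate, relaxed molecules of the two sides at B3LYP-D3(BJ)/def2-SVP in the gas phase.

The single points begin with B3LYP/6-31G(d). Here the step has a barrier that comes to 0.9 kcal/mol in electronic energy above the reactant at its lowest located minimum at B3LYP/6-31G(d)//B3LYP-D3(BJ)/def2-SVP in the gas phase. Its two sides are separated by a -63.0 kcal/mol reaction energy in electronic energy between the separate, relaxed molecules of the two sides at B3LYP/6-31G(d)//B3LYP-D3(BJ)/def2-SVP in the gas phase. In electronic energy in the gas phase, the change from B3LYP-D3(BJ)/def2-SVP to B3LYP/6-31G(d)//B3LYP-D3(BJ)/def2-SVP moves the barrier, counted from the reactant at its lowest located minimum, by 0.2 kcal/mol: the two values count as about the same.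

Two levels with a common basis set remain, and M06-2X/6-311+G(d,p) is taken next. The same saddle point now has a barrier that comes to 1.8 kcal/mol in electronic energy above the reactant at its lowest located minimum at M06-2X/6-311+G(d,p)//B3LYP-D3(BJ)/def2-SVP in the gas phase. The two sides of the step stand at a -60.5 kcal/mol reaction energy in electronic energy between the separate, relaxed molecules of the two sides at M06-2X/6-311+G(d,p)//B3LYP-D3(BJ)/def2-SVP in the gas phase. In electronic energy in the gas phase, the change from B3LYP-D3(BJ)/def2-SVP to M06-2X/6-311+G(d,p)//B3LYP-D3(BJ)/def2-SVP moves the barrier, counted from the reactant at its lowest located minimum, by 0.7 kcal/mol: the two values count as about the same.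

The remaining level is ωB97X-D/6-311+G(d,p). On the same structures the step has a barrier that comes to 2.3 kcal/mol in electronic energy above the reactant at its lowest located minimum at ωB97X-D/6-311+G(d,p)//B3LYP-D3(BJ)/def2-SVP in the gas phase. Its two sides stand at a -60.2 kcal/mol reaction energy in electronic energy between the separate, relaxed molecules of the two sides at ωB97X-D/6-311+G(d,p)//B3LYP-D3(BJ)/def2-SVP in the gas phase. In electronic energy in the gas phase, the change from B3LYP-D3(BJ)/def2-SVP to ωB97X-D/6-311+G(d,p)//B3LYP-D3(BJ)/def2-SVP raises the barrier, counted from the reactant at its lowest located minimum, by 1.2 kcal/mol.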